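In `[H]/[C-:3]=[N+:1](\O)C(=C)N.C=[CH2:4]>>C=C(N)[N:1](O)[CH2:3][CH:4]=C`, C3 bears one hydrogen and a formal negative charge. Its neighbour N1 bears a formal positive charge, a hydroxyl group and a vinyl group with an amino group on its inner carbon. What is called its class here: steps of two public data sets, computed anew, whose bonds form, break and change in order between the same elements and in the same pattern as this one's.

What are the two molecules? The first, `[H]/[C-:3]=[N+:1](\O)C(=C)N`, is an open chain with a double bond between C3 and N1, drawn with its charges separated: minus on C3, plus on N1. The second, `C=[CH2:4]`, is ethene, which carries no substituent. C4 is one of its two carbons, and H4 is one of the two hydrogens on C4.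

Which bonds change, and between which atoms? C4-H4 breaks. C3-H4 forms, so H4 passes from C4 to C3. C3-C4 forms as a new carbon-carbon bond. C3-N1 drops to a single bond.

What shape do the reacting atoms take at the saddle point? There C3, C4 and H4 form a ring of three atoms, and C3-N1 lies outside that ring.

What stands beside the reacting atoms and takes no part in these changes? On the nitrogen side, the hydroxyl group and the vinyl group with its amino group stay on N1 as drawn. On the ethene side, C4 keeps its double bond to the other carbon of ethene.

What is new in the product, `C=C(N)[N:1](O)[CH2:3][CH:4]=C`? N1 now carries an allyl group, built from C3, C4 and that other carbon. C3 bears two hydrogens, C4 bears one, and the drawn charges are gone.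

On geometries from B3LYP-D3(BJ)/def2-SVP throughout: electronic energies in the gas phase, with barriers from the separated molecules.

This step's barrier is 27.5 kcal/mol at M06-2X/def2-TZVP and 28.3 kcal/mol at ωB97M-V/def2-TZVP: it moves by +0.8 kcal/mol. Of its class 48 steps are computed alike: for them that move has a median of +1.0 kcal/mol, and eight of ten lie between +0.1 kcal/mol and +1.9 kcal/mol: this step lies inside that span. Add the class's median to a barrier at M06-2X/def2-TZVP: in eight of ten or more of these steps the sum lay within 0.9 kcal/mol of the barrier at ωB97M-V/def2-TZVP; on a next step of the class allow for as much. For this step the sum is 28.5 kcal/mol and the barrier at ωB97M-V/def2-TZVP 28.3 kcal/mol: 0.2 kcal/mol apart, within the allowance; without the median added the miss is 0.8 kcal/mol; this step is itself among the 48 steps counted.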